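`FC(F)(F)[C:8]#[N+:3][O-:1].CC[C:2](C(=O)OC)=[CH2:9]`

The trifluoromethyl group sits directly on C8, the carbon end of the nitrile oxide `FC(F)(F)[C:8]#[N+:3][O-:1]`. C8 carries no other substituent, N3 stands between C8 and O1, and as drawn N3 bears the formal positive charge and O1 the formal negative charge. The other molecule is the acrylate ester `CC[C:2](C(=O)OC)=[CH2:9]`. Both substituents of its carbon-carbon double bond stand on C2: an ethyl group, attached through its methylene carbon, and a methyl ester group, attached through its carbonyl carbon. C2 therefore bears no hydrogen, whereas C9, the other alkene carbon, is a plain methylene end with two hydrogens and no substituent.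

The reaction as drawn is `FC(F)(F)[C:8]#[N+:3][O-:1].CC[C:2](C(=O)OC)=[CH2:9]>>CC[C@:2]1(C(=O)OC)[C:8](C(F)(F)F)=[N:3][O:1][CH2:9]1`. Two bonds form in it: C8-C2 forms between the carbon end of the nitrile oxide and the substituted alkene carbon, and O1-C9 forms between the oxygen end and the methylene end. In the same step, C8-N3 drops to a double bond and C2-C9 drops to a single bond. At the transition state, the reacting atoms C8, N3, O1, C9 and C2 form a ring of five atoms.

The product `CC[C@:2]1(C(=O)OC)[C:8](C(F)(F)F)=[N:3][O:1][CH2:9]1` is neutral as drawn and holds a five-membered ring, read around as C2, C8, N3, O1 and C9. The trifluoromethyl group ends up on C8, the ring carbon double-bonded to N3. The ethyl group and the methyl ester group both end up on C2, a ring carbon with four carbon neighbours and a stereocentre as drawn. C9 remains a methylene group, now a ring carbon lying between C2 and O1.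

48 reactions that we have computed ourselves make up a card of this reaction's class: each, as drawn, a 1,3-dipolar cycloaddition of a nitrile oxide to an alkene, each with a path that joins its two ends; all of them are computed here along the path that bonds the substituted carbon of the alkene to the carbon end of the dipole, pair a nitrile oxide with a 1,1-disubstituted alkene, and vary in the group on the nitrile oxide's carbon and in the group on the acrylate carbon that bears the ester; of this reaction the same holds, and the card was counted without it. At ωB97M-V/def2-TZVP//B3LYP-D3(BJ)/def2-SVP in the gas phase, all energies are electronic; a barrier counts from the separated molecules. Eight of ten barriers of the card lie between 9.2 kcal/mol and 14.7 kcal/mol; the median, 11.9 kcal/mol, is the estimate for this reaction. As an estimate for a member left out, the median of the others has a mean absolute error of 1.8 kcal/mol; for 58% of the members it lies within two kcal/mol. This reaction's barrier from the calculation itself is 11.3 kcal/mol. That lies inside the span of the card's middle eight tenths. At 0.6 kcal/mol too high, the estimate's miss is smaller than the card's mean error of 1.8 kcal/mol. At the saddle point, C8-C2: between 2.20 Å and 2.29 Å in eight of ten of the card's reactions, 2.24 Å in their median, which is the estimate, 2.27 Å in the calculation, 0.03 Å apart; O1-C9: between 2.11 Å and 2.25 Å in eight of ten of the card's reactions, 2.20 Å in their median, which is the estimate, 2.26 Å in the calculation, 0.06 Å apart. To within 0.03 Å the calculation has the two forming bonds equally long, whereas the estimate makes C8-C2 the longer. As judged by how far its bonds have changed, the saddle point is early.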